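Let us start with what the forecaster could see, and what not. It had the two drawn structures, the list of bonds that change, the level and the medium. It had no energy, no length, no bond order. On the board the reactant is `[H]/[N:4]=[C:8](\N)[C:7](C)(N)[C:9](=O)O` and the product is `C/[C:7](N)=[C:8](\N)[NH:4][C:9](=O)O`.

We read the drawing together. C7 carries four groups: a methyl group, an amino group, the amidine carbon C8 and the carboxyl carbon C9. N4 is the imine nitrogen, doubly bonded to C8. In the product the carboxyl group stands on N4. So N4-C9 forms and C9-C7 breaks. C8-C7 rises to a double bond, and N4-C8 drops to a single bond. The reacting atoms N4, C8, C7 and C9 make up a ring of four atoms at the transition state.

Now the forecast. The forecaster reasoned that C9 would have to bridge C7 and N4 in a tight arrangement with poor orbital alignment. It reasoned that the carbonyl group and the nitrogen substituents should ease the breaking of the carbon-carbon bond somewhat, yet it still expected a high barrier. For the geometry, the forecaster expected the breaking bond to be considerably stretched at the saddle point. The forming bond was expected to be still unmade, and the forecaster thought that its partial length should come out below that of the breaking bond since a carbon-nitrogen bond is inherently the shorter kind. The forecaster judged the two ends of the path to be close to balanced in energy, and it pictured both partial bonds as of like extent. From these two points the forecaster concluded that the transition state should lie centrally.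

We turn to the calculation, geometry before energy. We take the breaking bond as our starting point. The optimised reactant has C9-C7 measuring 1.54 Å at the reactant end of the path, and the saddle point has C9-C7 measuring 2.03 Å at the transition state. On this distance, the forecast of 2.05 Å for C9-C7 is 0.02 Å longer than the calculated value and counts as a hit.

Next the forming bond. The computed saddle point has N4-C9 measuring 1.49 Å, and at the far end we find N4-C9 measuring 1.37 Å at the product end of the path. The blind forecast of 1.90 Å for N4-C9 at the transition state is 0.41 Å longer than the calculated value.

How far has each bond come in terms of bond order? A word on definitions: charges are IAO charges and bond orders are Wiberg bond orders in the IAO basis, at B3LYP-D3(BJ)/def2-SVP. The saddle point shows a bond order of 0.85 for N4-C9 at the transition state and a bond order of 0.43 for C9-C7. The two bonds of the amidine frame that only shift their order show a bond order of 1.11 for C8-C7 and a bond order of 1.36 for N4-C8. Expressed as progress, N4-C9 has covered 73% of the way to its product bond order, and C9-C7 has covered 53% of the way to its product bond order. The two partial bonds are thus less alike in extent than the forecaster pictured, with N4-C9 further along. In the calculation on average the two forming and breaking bonds stand at 63% of their change in bond order. As to where the saddle point stands on the path, the blind forecast that the transition state would be central does not hold: the saddle point is late.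

We can also ask what the charges do on the two atoms that exchange the carboxyl group. N4 goes from a charge of -0.51 e on N4 at the reactant end of the path to a charge of -0.31 e on N4 at the transition state. C7 goes from a charge of 0.08 e on C7 at the reactant end of the path to a charge of -0.05 e on C7 at the transition state.

That leaves the energies, and a convention for them: energies are given in electronic energy at ωB97M-V/def2-TZVP//B3LYP-D3(BJ)/def2-SVP in the gas phase, unless something else is named, and a barrier is counted from the minimum at the reactant end of the path. Between the two ends the calculation finds a -0.4 kcal/mol reaction energy in electronic energy between the minima at the two ends of the path at ωB97M-V/def2-TZVP//B3LYP-D3(BJ)/def2-SVP in the gas phase. How high is the climb through the ring of four? The computed path has a 49.6 kcal/mol barrier in electronic energy above the minimum at the reactant end of the path at ωB97M-V/def2-TZVP//B3LYP-D3(BJ)/def2-SVP in the gas phase. For the height, the blind forecast of 40.0 kcal/mol for the barrier in electronic energy above the minimum at the reactant end of the path at ωB97M-V/def2-TZVP//B3LYP-D3(BJ)/def2-SVP in the gas phase lies 9.6 kcal/mol under the calculated value.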